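Take `CCC#[C:1][C:3]#[N:2]>>CCC#[C:1][N+:2]#[C-:3]`: the bond to make is C1-N2 and the bond to break is C1-C3. In this step a carbon-nitrogen bond forms and a carbon-carbon bond breaks; the steps of its class, steps that start from one molecule, taken from two public data sets and computed anew, all share this pattern of bonds between the same elements. In the steps of one class the same bonds change and the same ones share an atom; the members have at most 10 non-hydrogen atoms.

The reactant is an open-chain nitrile, a carbon-carbon triple bond with an ethyl group on one end and a cyano group on the other. C1 is the alkyne carbon on the cyano side: besides C3, its one partner is the other alkyne carbon, to which it is triple-bonded, and that carbon bears the ethyl group. C3 is the cyano carbon, with C1 on one side and N2 on the other, and N2 is the terminal atom of the chain, bonded to C3 alone. None of the three reacting atoms carries a hydrogen or a formal charge in the reactant. At the saddle point C1, C3 and N2 form a ring of three atoms. The product is an isocyanide, with an isocyano group on the alkyne: C1 is now bonded to N2, N2 bears a formal positive charge, and C3, a terminal carbon bonded to N2 alone, bears a formal negative charge.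

Measured from the minimum at the reactant end of the path, the two barriers share one level, B3LYP-D3(BJ)/def2-SVP in the gas phase, which also gave geometries and harmonic frequencies; in this class one molecule passes through the saddle point. Zero-point energy is what a molecule's vibrations keep at absolute zero; a barrier takes in its change from starting point to saddle point. The electronic barrier of this step, 67.5 kcal/mol, becomes 65.3 kcal/mol with zero-point energy: the correction amounts to -2.2 kcal/mol. Over 250 counted steps of the class: a median correction of -2.1 kcal/mol, -3.1 kcal/mol to -1.7 kcal/mol for four in five; this step's correction lies inside that range. A margin of 1.0 kcal/mol around the electronic barrier less 2.1 kcal/mol took in at least four in five of these steps: keep it for a further step. Here: 67.5 kcal/mol less 2.1 kcal/mol leaves 65.4 kcal/mol, against 65.3 kcal/mol computed: 0.1 kcal/mol apart, inside the margin.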